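`COC(=O)c1ccc([C@H:8]2[CH2:5][C:6](C(F)(F)F)=[N:1]2)cc1`

Study notes, azetine step. Start at the reactant end of the path. The reactant holds a four-membered ring of three carbons and one nitrogen. Going round it: C8 carries one hydrogen and a benzene ring, and that benzene ring has the methyl ester group at the opposite position. C5 is a plain methylene between C8 and C6. C6 carries the trifluoromethyl group and is double-bonded to N1. N1 is joined back to C8, and that closes the ring. C8 is the one stereocentre in the drawing.

The reaction as drawn: `COC(=O)c1ccc([C@H:8]2[CH2:5][C:6](C(F)(F)F)=[N:1]2)cc1>>COC(=O)c1ccc(/[CH:8]=[N:1]\[C:6](C(F)(F)F)=[CH2:5])cc1`. The step drawn here, read from left to right, is a four-electron ring opening of a 1-azetine.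

Comparing the two drawings atom by atom, C5-C8 breaks. C5-C6 rises to a double bond. N1-C8 rises to a double bond. C6-N1 drops to a single bond. On the right the same four atoms stand in an open chain, C8, N1, C6, C5, with the methylene carbon at the free end, the benzene ring still on C8 and the trifluoromethyl group still on C6. C8 is double-bonded on the right and is no stereocentre there.

The drawings give the bonds. Energies and positions along the path come from the calculation. Unless something else is named, an energy here is an electronic energy at B3LYP-D3(BJ)/def2-SVP in the gas phase, and a barrier is counted from the minimum at the reactant end of the path. The charges are IAO charges and the bond orders are of Wiberg's kind, in the IAO basis.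

On the reactant side of the stretch, C5-C8 is the bond to watch. At 3% of the stretch of the path in which the bonds change the electronic energy at B3LYP-D3(BJ)/def2-SVP in the gas phase is 12.1 kcal/mol above the minimum at the reactant end of the path, with C5-C8 at 1.74 Å (bond order 0.90).

Where does the transition state lie? The transition state lies at 44% of the stretch of the path in which the bonds change.

How high is the barrier for the break of C5-C8? The climb comes out as a 33.4 kcal/mol barrier in electronic energy above the minimum at the reactant end of the path at B3LYP-D3(BJ)/def2-SVP in the gas phase. Beside it stands a 38.9 kcal/mol barrier in electronic energy above the minimum at the reactant end of the path at ωB97M-V/def2-TZVP//B3LYP-D3(BJ)/def2-SVP in the gas phase.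

How far has the bond change come at the transition state? Judged by how far the bond change has come at the transition state, 48% (under 40% early, over 60% late), the transition state is central; the per cent of the stretch says where it lies on the way, which is another measure. The path runs in one stage.

And where does C5-C8 reach the middle of its own change? C5-C8 reaches half of its change at 45% of the stretch of the path in which the bonds change.

Back to C5-C8, now on the product side of the stretch. At 99% of the stretch of the path in which the bonds change the electronic energy at B3LYP-D3(BJ)/def2-SVP in the gas phase is 6.8 kcal/mol above the minimum at the reactant end of the path, with C5-C8 at 2.62 Å (bond order 0.09). At 99% of that stretch the path is not yet at its end: the energy there lies 15.9 kcal/mol above the minimum at the product end of the path. The calculation gives a reaction energy in electronic energy between the minima at the two ends of the path at B3LYP-D3(BJ)/def2-SVP in the gas phase that comes to -9.1 kcal/mol.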